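`CC(C)[N-:1]/[N+:6](C)=[N:4]/C.C[CH:2]=[CH2:5]`

Two bonds have to be made in this reaction, N4-C2 and N1-C5: `CC(C)[N-:1]/[N+:6](C)=[N:4]/C.C[CH:2]=[CH2:5]>>CC(C)[N:1]1[N:6](C)[N:4](C)[C@H:2](C)[CH2:5]1`. As drawn, C2-C5 drops to a single bond, and N4-N6 drops to a single bond as well. As drawn, from left to right, this step is a 1,3-dipolar cycloaddition of an azimine to an alkene.

Look first at what you have in front of you. On the left stands `C/[N:4]=[N+:6](\C)[N-:1]C(C)C`, a chain of three nitrogen atoms. N1 carries the isopropyl group and the formal negative charge, and it is joined to N6 by a single bond. N6, the middle atom, carries a methyl group and the formal positive charge. N4 carries the other methyl group and is joined to N6 by the double bond. The partner is `[CH2:5]=[CH:2]C`: C2 carries a methyl group, and C5 is the methylene end. Read the labels with care: N4 meets C2, the carbon with the methyl group, and N1 meets C5.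

Now count the atoms of the ring in the product, `CC(C)[N:1]1[CH2:5][C@@H:2](C)[N:4](C)[N:6]1C`: N1, N6, N4, C2 and C5, five in all. N6 sits in that ring between N1 and N4. In the drawing of the product both formal charges are gone, and each of the three nitrogen atoms carries three single bonds. C2 there carries a hydrogen, its methyl group, N4 and C5.

You have the structures, so let us walk along the path from the reactant end. What follows is electronic energy at B3LYP-D3(BJ)/def2-SVP in the gas phase, with each barrier counted from the complex of the two partners, wherever nothing else is named. Bond orders are Wiberg bond orders in the IAO basis.

Keep your eyes on the pair N4 and C2 and on the pair N1 and C5. 25% into the stretch of the path in which the bonds change, the electronic energy at B3LYP-D3(BJ)/def2-SVP in the gas phase stands at 13.5 kcal/mol above the complex of the two partners; N4-C2 is 2.38 Å long (bond order 0.14), N1-C5 is 2.46 Å long (0.13).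

How high is the saddle point? The calculation gives a barrier of 19.4 kcal/mol in electronic energy above the complex of the two partners at B3LYP-D3(BJ)/def2-SVP in the gas phase. Right beside it stands a barrier of 22.2 kcal/mol in electronic energy above the complex of the two partners at ωB97M-V/def2-TZVP//B3LYP-D3(BJ)/def2-SVP in the gas phase.

Where does this transition state lie? The transition state lies at 51% of the stretch of the path in which the bonds change.

How far have the two forming bonds come there? Early or late is judged here by the bond orders: on average the two forming bonds have come 41% of their way at the transition state (early under 40%, late over 60%), which makes it central; the place on the way, in per cent of the stretch, is a second measure.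

Which of them has come further, N4-C2 or N1-C5? N4-C2 and N1-C5 are about equally far along at the transition state.

And along the path, do N4-C2 and N1-C5 change one after the other, or as a pair? Along the path N4-C2 and N1-C5 change together. Along the path the bonds change in one stage.

Now look once more at N4 and C2, and at N1 and C5. 99% into the stretch of the path in which the bonds change, the electronic energy at B3LYP-D3(BJ)/def2-SVP in the gas phase stands at 14.3 kcal/mol below the complex of the two partners; N4-C2 is 1.57 Å long (bond order 0.92), N1-C5 is 1.60 Å long (0.93). The path goes on beyond the point at 99% of that stretch: the energy there is still 9.4 kcal/mol above the minimum at the product end of the path. The step as a whole has a reaction energy of -23.7 kcal/mol in electronic energy between the minima at the two ends of the path at B3LYP-D3(BJ)/def2-SVP in the gas phase.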